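`[N-:5]=[N+:9]=[O:8].C[C:4](C)=[CH:6]C1CCC1`

The ring of atoms in which the bonds change takes in C4, C6, O8, N9 and N5, as the labels of the drawn reaction mark them: `[N-:5]=[N+:9]=[O:8].C[C:4](C)=[CH:6]C1CCC1>>C[C:4]1(C)[N:5]=[N:9][O:8][C@@H:6]1C1CCC1`. The step drawn here, read from left to right, is a 1,3-dipolar cycloaddition of nitrous oxide to an alkene. The left side holds two molecules. Nitrous oxide, `[N-:5]=[N+:9]=[O:8]`, is a chain of three atoms with a double bond on either side of N9; the formal negative charge lies on N5 and the formal positive charge on N9. The alkene, `C[C:4](C)=[CH:6]C1CCC1`, has three carbon substituents on its double bond between C4 and C6: C4 carries two methyl groups, and C6 carries one hydrogen and a cyclobutane ring, attached through a ring carbon. The right side holds one molecule, `C[C:4]1(C)[N:5]=[N:9][O:8][C@@H:6]1C1CCC1`, a ring of five atoms with two nitrogens and one oxygen in it and no formal charges. Two bonds are new on this side: O8-C6 forms at the carbon bearing the cyclobutane ring, and N5-C4 forms at the carbon bearing the two methyl groups. No drawn bond is gone altogether: C6-C4 drops to a single bond, and O8-N9 drops to a single bond. On the product side, C4 and C6 each have four single bonds. C6 is a stereocentre there, drawn as one configuration; C4 is none, its two methyl groups being alike. Geometries, harmonic frequencies and energies are all computed at B3LYP-D3(BJ)/def2-SVP in the gas phase; in this class two molecules become one; a reaction energy here is the product side's energy less the reactant side's, taken between the separate, relaxed molecules of the two sides; each species counts as an ideal gas at 1 atm, 298.15 K. The electronic reaction energy of this step, -10.2 kcal/mol, becomes 5.6 kcal/mol in free energy: the correction amounts to +15.8 kcal/mol. +13.9 kcal/mol is the entropy term by itself: two freely moving molecules have become one, which trades translation and rotation for vibration; zero-point energy and thermal enthalpy make up the other +1.9 kcal/mol of the correction. Class aside, over 22,021 computed steps in which two molecules become one, none larger than 28 non-hydrogen atoms, the corrections centre on a median of +18.1 kcal/mol, with four in five between +16.1 kcal/mol and +19.7 kcal/mol; without a class to go by, the estimate is the electronic reaction energy plus 18.1 kcal/mol, give or take 2.0 kcal/mol. That margin comes from the classes counted, most of them cycloadditions, and does not hold for every class: many steps that join two molecules add only about 15 kcal/mol. In this class by itself 152 steps are counted: a median correction of +14.3 kcal/mol, with four in five from +13.6 kcal/mol to +15.3 kcal/mol; this step's own correction lies over that range. For a further step of the class: add 14.3 kcal/mol to its electronic reaction energy to obtain the one in free energy; margin 1.0 kcal/mol, as far as that range reaches from the median; it is the correction's spread that the margin measures: how accurate the reaction energy is at this level is another matter. On this step, by the count of molecules alone, -10.2 kcal/mol plus 18.1 kcal/mol gives 7.9 kcal/mol, 2.3 kcal/mol from the computed 5.6 kcal/mol: outside the count's margin of 2.0 kcal/mol. The class's rule, worked likewise: -10.2 kcal/mol plus 14.3 kcal/mol gives 4.1 kcal/mol, 1.5 kcal/mol from the computed 5.6 kcal/mol, outside the class's margin of 1.0 kcal/mol; the nearer estimate is the class's.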